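In `COC(=O)C[N-:6]/[N+:8](C)=[N:4]/C.Cl[C:9]#[CH:2]>>COC(=O)C[N:6]1[N:8](C)[N:4](C)[C:9](Cl)=[CH:2]1`, the three-nitrogen chain of the left partner carries a methyl group on N4, a methyl group on N8 and, on N6, a methylene that bears the ester group. N6 holds the formal negative charge and N8 the formal positive one. The alkyne bears chlorine on C9 and hydrogen on C2. The two bonds that form are N4-C9 and N6-C2, while N4-N8 drops to a single bond and C2-C9 drops from a triple to a double bond. The product has a five-membered ring of three nitrogens and two carbons, with the chlorine still on C9. As drawn, from left to right, this step is a 1,3-dipolar cycloaddition of an azimine to an alkyne.

The forecaster reasoned that the azimine would carry a high-lying occupied orbital and would act as the nucleophilic partner. The forecaster judged that a substituted azimine would be a more reactive and more distorted dipole than an azide, which it thought stabilised by linear delocalization. The forecaster expected a barrier below that of a typical azide addition. For the reaction energy, the forecaster reasoned that two new sigma bonds in place of one alkyne pi bond and the delocalization of the dipole would be strongly favourable. It expected three adjacent nitrogen lone pairs in the ring to cost part of that gain. The forecaster expected a clearly exothermic value on balance.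

The first question for the calculation is how high the saddle point lies. What follows is electronic energy at ωB97M-V/def2-TZVP on geometries from B3LYP-D3(BJ)/def2-SVP in the gas phase wherever nothing else is named, with each barrier counted from the separated molecules. On this footing the step has a 27.0 kcal/mol barrier in electronic energy above the separated molecules at ωB97M-V/def2-TZVP//B3LYP-D3(BJ)/def2-SVP in the gas phase. The blind forecast of 14.0 kcal/mol for the barrier in electronic energy above the separated molecules at ωB97M-V/def2-TZVP//B3LYP-D3(BJ)/def2-SVP in the gas phase lies 13.0 kcal/mol under the calculated value.

That figure is one of several for the same saddle point, and the first thing to vary is the kind of energy. The first correction to the bare value leaves a 27.9 kcal/mol barrier in electronic energy with zero-point energy above the separated molecules at ωB97M-V/def2-TZVP//B3LYP-D3(BJ)/def2-SVP in the gas phase. Next on this ladder stands a 27.2 kcal/mol barrier in enthalpy above the separated molecules at ωB97M-V/def2-TZVP//B3LYP-D3(BJ)/def2-SVP in the gas phase. The step onto the free-energy scale reaches a 39.4 kcal/mol barrier in free energy (harmonic, 1 atm) above the separated molecules at ωB97M-V/def2-TZVP//B3LYP-D3(BJ)/def2-SVP in the gas phase. A separate treatment of the soft vibrations gives a 39.7 kcal/mol barrier in free energy (low modes after Grimme, 1 atm) above the separated molecules at ωB97M-V/def2-TZVP//B3LYP-D3(BJ)/def2-SVP in the gas phase. A standard state names the reference at which each species is counted: for a free energy of dissolved molecules that is a fixed concentration in place of a fixed gas pressure. On that reference the calculation arrives at a 37.5 kcal/mol barrier in free energy (harmonic, 1 M) above the separated molecules at ωB97M-V/def2-TZVP//B3LYP-D3(BJ)/def2-SVP in the gas phase. The soft-vibration treatment then stands at a 37.8 kcal/mol barrier in free energy (low modes after Grimme, 1 M) above the separated molecules at ωB97M-V/def2-TZVP//B3LYP-D3(BJ)/def2-SVP in the gas phase.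

All of these barriers start from the separated molecules. The complex of the two partners, the minimum at the reactant end of the path, is a second starting point. That second zero yields an 18.5 kcal/mol barrier in electronic energy above the complex of the two partners at ωB97M-V/def2-TZVP//B3LYP-D3(BJ)/def2-SVP in the gas phase. On the free-energy scale it yields a 22.1 kcal/mol barrier in free energy (harmonic, 1 M) above the complex of the two partners at ωB97M-V/def2-TZVP//B3LYP-D3(BJ)/def2-SVP in the gas phase.

The step ends with a reaction energy in electronic energy between the minima at the two ends of the path at ωB97M-V/def2-TZVP//B3LYP-D3(BJ)/def2-SVP in the gas phase that comes to -52.3 kcal/mol. The path also carries a reaction energy in electronic energy between the minima at the two ends of the path at B3LYP-D3(BJ)/def2-SVP in the gas phase that comes to -49.6 kcal/mol. The two sides show a reaction energy in electronic energy between the separate, relaxed molecules of the two sides at ωB97M-V/def2-TZVP//B3LYP-D3(BJ)/def2-SVP in the gas phase that comes to -57.4 kcal/mol. The blind forecast of -40.0 kcal/mol for the reaction energy in electronic energy between the separate, relaxed molecules of the two sides at ωB97M-V/def2-TZVP//B3LYP-D3(BJ)/def2-SVP in the gas phase lies 17.4 kcal/mol over the calculated value.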